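Groups at the reacting atoms, straight from the drawing: `O=[c:8]1[o:7][c:2](-c2ccccc2)[n:5][n:9]1C(F)F>>O=[C:8]=[O:7].FC(F)[N-:9][N+:5]#[C:2]c1ccccc1`. The step drawn here, read from left to right, is a loss of carbon dioxide from a 1,3,4-oxadiazol-2(3H)-one to a nitrile imine.

The reactant is a five-membered ring of C8, O7, C2, N5 and N9. C2 carries a phenyl group and sits between O7 and N5. N9 carries a difluoromethyl group, whose carbon holds two fluorines and one hydrogen, and N9 sits between N5 and C8. C8 carries the exocyclic oxygen of the carbonyl group and is bonded to O7 as well. N5 has no substituent; its two neighbours are C2 and N9. Two bonds break: C2-O7 and N9-C8. Each is a ring bond, and C8 and O7 are the two ring atoms that leave. They leave as carbon dioxide, `O=[C:8]=[O:7]`. C8-O7 rises to a double bond, the partner of the double bond that C8 already has to the exocyclic oxygen. The remaining fragment is the open chain `FC(F)[N-:9][N+:5]#[C:2]c1ccccc1`, running from the phenyl group through C2, N5 and N9 to the difluoromethyl group. C2-N5 is a triple bond in that drawing, with a formal positive charge on N5 and a formal negative charge on N9. The reactant as drawn has no formal charges.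

No structure was relaxed in a solvent model: each such model acts on the gas-phase geometries as they are; barriers are told in electronic energy, at B3LYP-D3(BJ)/def2-SVP; each barrier stands above the reactant at its lowest located minimum. In the gas phase this step's barrier is 49.8 kcal/mol; in a conductor-like polarizable continuum model of acetonitrile it is 46.1 kcal/mol; that makes a shift of -3.7 kcal/mol. Across the 111 steps counted in this class, the same change of medium shifts the barrier by -4.0 kcal/mol in the median, and by -5.4 kcal/mol to -2.7 kcal/mol in eight of ten; this step, itself counted, lies within that span. Turning to a further step of this class, the estimate of the barrier in the conductor-like model of acetonitrile is the value in the gas phase less 4.0 kcal/mol, the margin being 1.4 kcal/mol (so far does the span reach from its median); the margin speaks of the shift alone and leaves open whether the continuum model is right. Worked through for this step, 49.8 kcal/mol less 4.0 kcal/mol equals 45.8 kcal/mol; the barrier computed in the conductor-like model of acetonitrile is 46.1 kcal/mol, a distance of 0.3 kcal/mol, inside the margin; without the 4.0 kcal/mol of the rule the gap is 3.7 kcal/mol.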